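You have this step on the board today: `c1(/C=C/C(=O)O[C@H:6]2C=C[C@]3(C[C@@H:8]2[O:1][C:4](C)=[O:9])C(=O)OC(C)(C)O3)cc(O)c(O)cc1>>[OH:9][C:4](=[O:1])C.C(=C\C(=O)O[C:6]1=[CH:8]C[C@]2(C(=O)OC(C)(O2)C)C=C1)/c1cc(c(cc1)O)O`. At first sight the forecaster pictured O9 pulling H6 off C6 while the bond from C8 to O1 broke. The reaction is a loss of acetic acid from an acetate.

Read the structures with me before we go on. C6 carries H6 and an ester oxygen, C8 carries the acetate through O1, and C6 and C8 are neighbours in the ring. Which bonds must change? O9-H6 forms, while O1-C8 and C6-H6 break. In the acetate, C4-O1 becomes a double bond and C4-O9 drops to a single bond. In the ring, C8-C6 becomes a double bond.

How high should the barrier be? The forecaster reasoned that H6 was allylic and sat on a carbon with an acyloxy group, which should weaken its carbon-hydrogen bond. The new double bond should conjugate with the ring alkene, and that stabilisation should be partly felt at the saddle point. The forecaster thought the acyloxy group on C6 and the nearby lactone-type ring would disfavour charge build-up at C8. It also judged that the ring would limit ideal alignment. The forecaster weighed both sides and committed to a single figure.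

And the transition state itself? The forecaster argued that breaking of the carbon-oxygen bond would outrun proton transfer, so O1-C8 should be stretched beyond its normal length. It reasoned that the proton would lie slightly nearer O9 than C6, since the allylic carbon should be a good donor and O9 should grow basic.

Now turn to the calculation. The neural network potential OrbMol v2 supplied both energies and geometries. The potential imitates ωB97M-V in def2-TZVPD. Every electronic energy holds a correction from a small network taught on related steps at the potential's target DFT level. The scale is gas-phase electronic energy, from the minimum on the reactant side.

How high is the climb? The step carries a 42.5 kcal/mol barrier. The blind guess of 42.0 kcal/mol for the barrier proved 0.5 kcal/mol too low. Next comes a reaction energy of -0.3 kcal/mol from one end of the path to the other, where the products lie together as one complex. One starting conformer stands behind the barrier.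

What about the bonds at the saddle point? The bond orders are of Wiberg's kind, by GFN2-xTB. Around the acetate carbon you find a C4-O9 bond order of 1.43 in the transition state and a C4-O1 bond order of 1.44. The ring bond between the two reacting carbons shows a C8-C6 bond order of 1.22.

Look now at the breaking bond to O1, which has an O1-C8 bond order of 0.49. In length, you find an O1-C8 distance of 1.44 Å at the reactant end and O1-C8 measuring 1.80 Å in the transition state. The guess of 2.15 Å for O1-C8 proved 0.35 Å too long.

And the hydrogen? Its bond to carbon has a C6-H6 bond order of 0.30. Set beside each other, the two pictures give C6-H6 at 1.09 Å at the path's reactant end and C6-H6 measuring 1.47 Å at the saddle. On the oxygen side of the hydrogen, you find an O9-H6 bond order of 0.50. The product has O9-H6 measuring 0.98 Å at the product end of the path, against O9-H6 measuring 1.17 Å in the transition state. The guess of 1.28 Å for O9-H6 lay 0.11 Å too long. By bond order C6-H6 is further broken than O1-C8, so the guess that breaking of the carbon-oxygen bond would outrun proton transfer did not hold. The electronic energies include no zero-point energy, while a hydrogen moves in this step. The drawing leaves out a hydrogen bond from the former H6 to a carbonyl oxygen, present at the end.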